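Read from the drawn structures, `CC[c:2]1[cH:8][cH:5][cH:7]o1` is a five-membered ring with one oxygen atom, and its carbon C2 bears an ethyl group while C7, on the other side of the oxygen, bears only hydrogen. The partner `C/[CH:6]=[CH:4]/C=O` has a carbon-carbon double bond whose end C6 bears a methyl group and whose end C4 bears the aldehyde group. In the product `CC[C@:2]12[CH:8]=[CH:5][C@H:7](O1)[C@H:4](C=O)[C@H:6]2C` the bond C2-C6 forms and the bond C7-C4 forms. C2-C8 drops to a single bond, C5-C7 drops to a single bond, C6-C4 drops to a single bond, and C8-C5 rises to a double bond. The ring oxygen ends as a one-atom bridge, and C2 is left with four non-hydrogen neighbours. The reacting atoms make up a ring of six at the saddle point, which has the exo shape, with the aldehyde's carbonyl group s-cis to the reacting C6-C4 double bond.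

The forecaster reasoned that the aldehyde group should ease the addition and that the ethyl group should help from the other side. It reasoned that joining the ethyl-bearing C2 to the methyl-bearing C6 would be the less helpful pairing, and that this should add to the climb. For the energy of the reaction, the forecaster argued that the ring's special stabilisation would be given up, and that the exchange of two pi bonds for two sigma bonds should outweigh that cost.

A convention is needed before any energy is quoted: unless something else is named, an energy here is an electronic energy at ωB97M-V/def2-TZVP on geometries from B3LYP-D3(BJ)/def2-SVP in the gas phase, and a barrier is counted from the separated molecules. For this saddle point the calculation yields a 20.8 kcal/mol barrier in electronic energy above the separated molecules at ωB97M-V/def2-TZVP//B3LYP-D3(BJ)/def2-SVP in the gas phase. On the height of the climb, the blind forecast of 23.0 kcal/mol for the barrier in electronic energy above the separated molecules at ωB97M-V/def2-TZVP//B3LYP-D3(BJ)/def2-SVP in the gas phase lies 2.2 kcal/mol over the calculated value. Across the step as a whole the computed result is a reaction energy in electronic energy between the separate, relaxed molecules of the two sides at ωB97M-V/def2-TZVP//B3LYP-D3(BJ)/def2-SVP in the gas phase that comes to -10.9 kcal/mol. The blind forecast of -15.0 kcal/mol for the reaction energy in electronic energy between the separate, relaxed molecules of the two sides at ωB97M-V/def2-TZVP//B3LYP-D3(BJ)/def2-SVP in the gas phase lies 4.1 kcal/mol under the calculated value.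

The starting point of the count comes next. With the same saddle point, the other zero leads to a 23.4 kcal/mol barrier in electronic energy above the complex of the two partners at ωB97M-V/def2-TZVP//B3LYP-D3(BJ)/def2-SVP in the gas phase. At the geometry's own level, counted from the complex of the two partners the barrier in electronic energy at B3LYP-D3(BJ)/def2-SVP in the gas phase is 4.4 kcal/mol higher than counted from the separated molecules. The depth of the complex is no sharp number here: in a double-zeta basis close partners borrow each other's basis functions, and that lowers both the complex and the transition state by a few kcal/mol against the separated molecules.

The geometries can then be kept while the level is changed: the barrier in electronic energy above the separated molecules in the gas phase, always with the saddle point and the minima on both sides as optimised at B3LYP-D3(BJ)/def2-SVP, comes to 17.3 kcal/mol at B3LYP-D3(BJ)/def2-SVP, 18.9 kcal/mol at M06-2X/6-311+G(d,p), 21.3 kcal/mol at M06-2X/def2-TZVP, 21.0 kcal/mol at ωB97X-D/6-311+G(d,p) and 20.8 kcal/mol at ωB97M-V/def2-TZVP. As one shift among these, set against B3LYP-D3(BJ)/def2-SVP, M06-2X/def2-TZVP//B3LYP-D3(BJ)/def2-SVP raises the barrier, counted from the separated molecules, by 4.0 kcal/mol, both in electronic energy in the gas phase. Two continuum descriptions of the surroundings close the survey. For the first medium, going from the gas phase to the SMD (solvation model based on density) continuum model of toluene at B3LYP-D3(BJ)/def2-SVP, in electronic energy, moves the barrier, counted from the separated molecules, by 1.0 kcal/mol, which counts as about the same. For the second, going from the gas phase to the SMD (solvation model based on density) continuum model of acetonitrile at B3LYP-D3(BJ)/def2-SVP, in electronic energy, moves the barrier, counted from the separated molecules, by 0.3 kcal/mol, which counts as about the same.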